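The step is `CC(C)C1=CC[C@H](CO)[C@]12CC[C:2](=[O:6])[C@H]1O[C@H]12.[IrH+:3]<-1<-2<-3<-45(<-[NH2:5]CC[N:4]5S(C)(=O)=O)<-[cH-]5[cH]4[cH]3[cH]2[cH]15>>CC(C)C1=CC[C@H](CO)[C@]12CC[C@@H:2]([OH:6])[C@H]1O[C@H]12.[Ir+:3]<-1<-2<-3<-45([N:4](S(=O)(C)=O)CC[NH:5]5)<-[cH-]5[cH]1[cH]4[cH]3[cH]25`, and by the drawing, C2-H3 and O6-H5 form while Ir3-H3 and N5-H5 break. The drawing shows a transfer of two hydrogens, one from iridium and one from nitrogen, to a carbonyl group. Arrows mark ligand atoms that lend electrons to the metal, and arrows from neighbouring carbons stand together for one side-on hold. Both geometries and energies stem from OrbMol v2, a neural network potential. Read from the left, the organic partner is a ketone. Its carbonyl group C2-O6 belongs to a cyclohexane ring; C2 is bonded to a carbon of an epoxide fused to that ring, and a spiro carbon joins the ring to a cyclopentene that carries an isopropyl group and a hydroxymethyl group. At the start Ir3 bears cyclopentadienyl and a mesylated ethylenediamine. The nitrogens of that chelate differ: N4 bears the sulfonyl group, whereas N5 bears H5 and another hydrogen, and H3 sits on Ir3 itself. At the end C2 carries the former H3 and a hydroxyl group O6-H5, the ketone has become a secondary alcohol, and the epoxide, the alkene and the primary alcohol are untouched. Ir3 then has no hydride, and N4 and N5 remain on the metal, N5 with its remaining hydrogen. Is the complex charged? The charges drawn on the metal and on its ring cancel, and the complex is neutral. Do the partners part along the way? The two drawn molecules lie together as one complex at the start and at the end. How does the carbonyl group respond to the incoming hydrogens? O6-C2 moves from 1.21 Å in the first minimum to 1.32 Å at the saddle point and to 1.42 Å in the second minimum. What becomes of H3 on its path from metal to carbon? Ir3-H3 is 1.60 Å in the first minimum and 1.87 Å in the transition state, and at the saddle point C2-H3 is 1.24 Å, in the second minimum 1.10 Å. What of H5 on its path from nitrogen to oxygen? N5-H5 runs from 1.02 Å in the first minimum to 1.21 Å at the saddle, and in the second minimum O6-H5 comes to 0.97 Å. No length is given for O6-H5 at the transition state, where the method is less certain. How do the hydrogens stand at the saddle point? At the transition state the hydride lies nearer to carbon than to the metal but still bridges both, and the proton is on the move. Do they travel in line between their donors and acceptors? The angle Ir3-H3-C2 measures 153° at the saddle point, and at the transition state the angle N5-H5-O6 comes to 167°. How does the chelate answer as it loses H5 and H3? Ir3-N5 goes from 2.14 Å through 2.08 Å at the saddle point to 1.94 Å, and in the first minimum Ir3-N4 is 2.09 Å, at the saddle point 2.06 Å, in the second minimum 2.01 Å. What does the passage cost in energy? OrbMol v2 approximates ωB97M-V/def2-TZVPD, and a small network taught at that level on similar steps corrected the electronic energies. Zero-point energy is left out of the electronic energies, and a hydrogen moves in this step. The measure is gas-phase electronic energy, from the starting minimum. The step crosses a saddle point 24.8 kcal/mol above the start. Only one starting arrangement and conformer of the partners was followed. The step ends 10.0 kcal/mol above its start, and the product complex faces 14.8 kcal/mol for the reverse step.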